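Which bonds have to be made and broken in `CO[C:4]1=[CH:9][CH2:6][O:7][S@:1](=O)[CH2:3]1>>CO[C:4]([CH:9]=[CH2:6])=[CH2:3].O=[S:1]=[O:7]`? Two bonds break, C3-S1 and C6-O7, and you will see in a moment what happens to the bonds around them.

As drawn, from left to right, this step is a retro-hetero-Diels-Alder loss of sulfur dioxide from a sultine to a diene.

Take the reactant apart with me. Walk round its ring from the sulfur: S1, O7, C6, C9, C4, C3 and back to S1, which makes six ring atoms. Where is the ring double bond? It joins C4 and C9. What hangs on the ring? C4 carries a methoxy group, and S1 carries an oxygen outside the ring, doubly bonded to it. S1 is also drawn with a defined configuration. C3 and C6 are methylene groups, and C9 bears one hydrogen.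

Now do the bookkeeping, one atom at a time. C3-S1 breaks, and C3-C4 rises to a double bond. C6-O7 breaks, and C9-C6 rises to a double bond. C4-C9 drops to a single bond. O7 stays on the sulfur, and O7-S1 rises to a double bond. Every pair of atoms that changes here is already bonded in the sultine, so you will find no bond forming between atoms that start apart.

What do you have at the end? Two molecules. C3, C4, C9 and C6 now make an open chain with a methylene end at each side, and that chain is the diene `[CH2:6]=[CH:9][C:4](=[CH2:3])OC`, its methoxy group still on C4, an inner carbon. The other product is sulfur dioxide, `O=[S:1]=[O:7]`: S1 with O7 and its old ring-outside oxygen, each doubly bonded to it. The defined configuration at S1 is gone in that drawing.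

Which groups stand beside the two breaking bonds? The methoxy group stands on C4, the direct neighbour of C3, at one end of C3-S1. At the far end of that same bond, S1 holds its outer oxygen, and S1 is also bonded to O7. Beside C6-O7 you have C9, with its one hydrogen, next to C6.

At the saddle point C3, C4, C9, C6, O7 and S1 form a ring of six atoms, and the shape is endo.

At B3LYP-D3(BJ)/def2-SVP in the gas phase: electronic energies, counted from the minimum at the reactant end of the path; a bond's progress is the share made of its change in Wiberg bond order between the path's two ends. 11.9 kcal/mol up to the saddle point, +0.1 kcal/mol from end to end of the path. At the saddle point C3-S1 measures 2.12 Å (bond order 0.52) and C6-O7 measures 1.96 Å (bond order 0.41). 48%: so far, on the mean, the two breaking bonds have come at the saddle point; over 63 steps of the class, computed alike, the median is 56%, and the middle eight tenths run from 52% to 57%: this step lies under the lower end of that span. Up to a reaction energy of +7.4 kcal/mol, their median, these steps make up the less uphill half, with saddle points at a median of 54%; the other half at 56%: in this class the bonds have come less far at the saddle points of the less uphill steps; this step is of the less uphill half. Three classes, computed alike and ordered by their median reaction energies, each with that median and, behind it, the median of how far the bonds have come at its saddle points: 31 steps of the kind a gas-phase insertion of a singlet carbene into the O-H bond of a single alcohol molecule: -60.7 kcal/mol, 59%; 33 steps of the kind a four-centre beta-elimination of a 2-substituted ethylsilane: -6.3 kcal/mol, 54%; this step's own class, 63 steps: +7.4 kcal/mol, 56%. On a next step of this step's class allow for 4 points to either side of the class's median: eight of ten or more of its steps lie within that; less far the less uphill that next step is.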